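`CO[c:6]1o[cH:1][cH:2][cH:3]1.CC(=O)/[CH:5]=[CH:8]/Cl`

The bonds change within a ring of six atoms at the saddle point: C6, C3, C2 and C1 of the furan `COc1ccco1`, and C5 and C8 of the chloroenone `CC(=O)/C=C/Cl`. The labelled reaction is `CO[c:6]1o[cH:1][cH:2][cH:3]1.CC(=O)/[CH:5]=[CH:8]/Cl>>CO[C@@:6]12O[C@@H:1]([CH:2]=[CH:3]1)[C@@H:8](Cl)[C@@H:5]2C(C)=O`. Two bonds form, C6-C5 and C1-C8. C6 carries the methoxy group and C5 the acetyl group, while C8 carries the chlorine and C1 a hydrogen. In the drawn structures C6-C3 drops to a single bond, C2-C1 drops to a single bond, C5-C8 drops to a single bond, and C3-C2 rises to a double bond. The product `CO[C@]12C=C[C@H](O1)[C@@H](Cl)[C@@H]2C(C)=O` is an oxygen-bridged bicycle. The located saddle point is the exo one, with the enone s-cis.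

All stationary points of this case were optimised at one level only, and every other level enters as a single point on those structures. What a reader of such a study needs to ask is this: how high is the barrier at the level of the geometries, and what do the other levels give for the same stationary points? A convention comes before any energy: the level is B3LYP-D3(BJ)/def2-SVP in the gas phase and the energies are given in electronic energy, unless something else is named; a barrier is counted from the separated molecules.

On that footing the cycloaddition has a 7.7 kcal/mol barrier in electronic energy above the separated molecules at B3LYP-D3(BJ)/def2-SVP in the gas phase. The same treatment yields a reaction energy of -13.8 kcal/mol in electronic energy between the separate, relaxed molecules of the two sides at B3LYP-D3(BJ)/def2-SVP in the gas phase.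

The next level applied is a hybrid with a triple-zeta basis, for which the calculation finds a 9.3 kcal/mol barrier in electronic energy above the separated molecules at PBE0-D3(BJ)/def2-TZVP//B3LYP-D3(BJ)/def2-SVP in the gas phase. Against the level of the geometries, in electronic energy in the gas phase, the change from B3LYP-D3(BJ)/def2-SVP to PBE0-D3(BJ)/def2-TZVP//B3LYP-D3(BJ)/def2-SVP raises the barrier, counted from the separated molecules, by 1.6 kcal/mol. Product and reactants are linked by a reaction energy of -17.2 kcal/mol in electronic energy between the separate, relaxed molecules of the two sides at PBE0-D3(BJ)/def2-TZVP//B3LYP-D3(BJ)/def2-SVP in the gas phase.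

The remaining level is range-separated. Its result for the step is a 15.7 kcal/mol barrier in electronic energy above the separated molecules at ωB97X-D/def2-TZVP//B3LYP-D3(BJ)/def2-SVP in the gas phase, accompanied by a reaction energy of -13.3 kcal/mol in electronic energy between the separate, relaxed molecules of the two sides at ωB97X-D/def2-TZVP//B3LYP-D3(BJ)/def2-SVP in the gas phase. For the comparison with the starting level, in electronic energy in the gas phase, the change from B3LYP-D3(BJ)/def2-SVP to ωB97X-D/def2-TZVP//B3LYP-D3(BJ)/def2-SVP raises the barrier, counted from the separated molecules, by 8.0 kcal/mol.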